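What changes, atom by atom, when this alcohol meets this ketone, and how high is the barrier of the step?

Read the groups at the reacting atoms straight from the drawing: `[CH3:9][OH:1].FC(F)[C:5](C(F)(F)F)=[O:2]>>[CH2:9]=[O:1].FC(F)[C@@H:5](C(F)(F)F)[OH:2]`. As drawn, from left to right, this step is an uncatalysed transfer of two hydrogens from an alcohol to a carbonyl group. The alcohol is methanol, `[CH3:9][OH:1]`: its carbon C9 carries three hydrogens and a hydroxyl group, and the two hydrogens to watch are H9 on C9 and H1 on O1. The carbonyl partner is the ketone `[O:2]=[C:5](C(F)F)C(F)(F)F`, whose carbon C5 is double-bonded to O2 and also carries a difluoromethyl group and a trifluoromethyl group. H9 passes from C9 to C5: H9-C9 breaks and H9-C5 forms. H1 passes from O1 to O2: O1-H1 breaks and H1-O2 forms. C9-O1 rises to a double bond, and the product on this side is formaldehyde. C5-O2 drops to a single bond, and the product on this side is an alcohol. In that alcohol C5 carries four different substituents, and the drawing gives one configuration there.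

The geometries are those optimised in the gas phase, and a solvent model enters by single-point energies on them; the level is B3LYP-D3(BJ)/def2-SVP throughout, and the kind of energy is electronic; each barrier stands above the separated molecules. This step's barrier is 13.4 kcal/mol in the gas phase and 15.8 kcal/mol in a conductor-like polarizable continuum model of acetonitrile: the change of medium shifts the barrier by +2.4 kcal/mol. Looking at all 249 counted steps of this class, the barrier shifts by a median of +2.4 kcal/mol, in eight of ten steps by +1.7 kcal/mol to +3.0 kcal/mol; this step, itself counted, lies within that span. Turning to a further step of this class, add 2.4 kcal/mol to its barrier in the gas phase to estimate the one in the conductor-like model of acetonitrile; the margin on that is 0.7 kcal/mol, the farthest that the span runs from its median; that margin is on the change of medium alone. For the step at hand, 13.4 kcal/mol plus 2.4 kcal/mol gives 15.8 kcal/mol, the very value computed in the conductor-like model of acetonitrile, to the tenth; with nothing added the gap would be 2.4 kcal/mol. B3LYP-D3(BJ)/def2-SVP puts this step's gas-phase barrier too low: on the same geometries ωB97M-V/def2-TZVP gives 23.5 kcal/mol.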